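Look at what is drawn before you think about any energy. You have two molecules on the board. The small one is `[CH:9]#[N+:6][S-:7]`, a chain of three heavy atoms: C9 at one end with its single hydrogen, N6 in the middle with a formal plus charge, and S7 at the other end with a formal minus charge and nothing else attached. The other is `CC(=O)c1ccc([C:3]#[CH:4])cc1`, built around a triple bond between C3 and C4. What sits on those two carbons? C4 carries a hydrogen and nothing else. C3 carries a benzene ring, and that ring has an acetyl group at the position opposite the triple bond. So the two ends of the triple bond look quite different, and the two ends of the chain do as well.

What can happen when the molecules meet? Each end of the chain must find one end of the triple bond, and there are two ways to pair them. One pairing is `[CH:9]#[N+:6][S-:7].CC(=O)c1ccc([C:3]#[CH:4])cc1>>CC(=O)c1ccc(-[c:3]2[s:7][n:6][cH:9][cH:4]2)cc1`: C9-C4 forms and S7-C3 forms. The carbon with the ring on it meets sulfur here, and we call this the substituted carbon at sulfur path. The other pairing is `[CH:9]#[N+:6][S-:7].CC(=O)c1ccc([C:3]#[CH:4])cc1>>CC(=O)c1ccc(-[c:3]2[cH:9][n:6][s:7][cH:4]2)cc1`: C9-C3 forms and S7-C4 forms. The carbon with the ring on it now meets the carbon of the chain, and this is the substituted carbon at carbon path. Both products hold a five-membered ring with one sulfur, one nitrogen and three carbons. They differ in where the aryl group stands: beside sulfur in one product, between two ring carbons in the other.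

Suppose you had only these drawings and had to make a forecast. Which pairing should have the lower barrier? The forecaster reasoned that a bond from sulfur to carbon would be long. It argued that C3 beside S7 would cost little. It thought that the short C9-C3 bond would force the aryl ring toward the hydrogen on C9. The forecaster judged that any orbital effect on the pairing would be weak. The forecaster expected that the substituted carbon at sulfur path would have the lower barrier.

Now for the energies: the level is ωB97M-V/def2-TZVP//B3LYP-D3(BJ)/def2-SVP in the gas phase and the energies are given in electronic energy, unless something else is named; a barrier is counted from the separated molecules. The barriers, then: the blind forecast that the substituted carbon at sulfur path would have the lower barrier does not hold: the barrier in electronic energy above the separated molecules at ωB97M-V/def2-TZVP//B3LYP-D3(BJ)/def2-SVP in the gas phase on the substituted carbon at sulfur path, 11.1 kcal/mol, and that on the substituted carbon at carbon path, 10.1 kcal/mol, are about the same.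

Go to the transition states and look at the two forming bonds on each. The optimised structures have C9-C4 at 2.22 Å and S7-C3 at 3.10 Å at the transition state of the substituted carbon at sulfur path, and C9-C3 at 2.29 Å and S7-C4 at 2.69 Å at the transition state of the substituted carbon at carbon path. Notice what you are reading: in each pair, one contact joins carbon to carbon and the other joins sulfur to carbon.

Put the two barriers side by side once again. In the calculation, the barrier in electronic energy above the separated molecules at ωB97M-V/def2-TZVP//B3LYP-D3(BJ)/def2-SVP in the gas phase of the substituted carbon at carbon path and that of the substituted carbon at sulfur path lie 1.0 kcal/mol apart, which counts as about the same. The substituted carbon at carbon path and the substituted carbon at sulfur path lie too close to name a winner.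

And the products? Both paths start from the same two molecules, so their reaction energies can be set side by side. The reaction energy in electronic energy between the separate, relaxed molecules of the two sides at ωB97M-V/def2-TZVP//B3LYP-D3(BJ)/def2-SVP in the gas phase on the substituted carbon at sulfur path, -89.4 kcal/mol, and that on the substituted carbon at carbon path, -89.2 kcal/mol, are about the same.

Next question: how far have the forming bonds come at the saddle point? For that you count bond orders, and the bond orders are of Wiberg's kind, in the IAO basis, at B3LYP-D3(BJ)/def2-SVP. The mean share of their change in bond order that the two forming bonds have made at the transition state of the substituted carbon at sulfur path, 16%, and that at the transition state of the substituted carbon at carbon path, 20%, are about the same. Where does that place the transition states along the way? The transition state is early in both paths.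

How evenly do the two forming bonds share that change on each path? The number to look at is the synchronicity. The synchronicity at the transition state of the substituted carbon at carbon path, 0.94, is larger than that at the transition state of the substituted carbon at sulfur path, 0.74. S7-C4 and C9-C3 are about equally far along at the transition state of the substituted carbon at carbon path.

One last thing to read for yourself: the same two paths, with the energies taken straight from the geometry optimisation. In the computed energies, the barrier in electronic energy above the separated molecules at B3LYP-D3(BJ)/def2-SVP in the gas phase on the substituted carbon at sulfur path, 5.3 kcal/mol, is lower than that on the substituted carbon at carbon path, 6.7 kcal/mol.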